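For the step `c1(ccc2CC(C)(C)[C@@H]([C@@H](c2c1)NC(=O)c1ccccc1)[OH:5])C#N.c1c[n+:3]([C:6](C(C)C)=O)ccc1N1CCCC1.CC(=O)[O-:9]>>[C:6](=O)(C(C)C)[O:5][C@@H]1[C@@H](c2cc(C#N)ccc2CC1(C)C)NC(=O)c1ccccc1.[OH:9]C(C)=O.N1(CCCC1)c1cc[n:3]cc1`, how high is the barrier, and how long are H5-O9 and C6-N3 at the saddle point?

On seeing the structures the forecaster thought that acetate should be very basic in the gas phase. It reasoned that the hydroxyl proton should be strongly polarised toward acetate in the reactants. The forecaster had the structures, the bonds that change, the method and the questions, but no number.

The change drawn is an acyl transfer from an acyl pyridinium ion to an alcohol, with a carboxylate taking the proton.

The substrate has a six-membered ring fused to a benzene ring that bears the cyano group. Its hydroxyl oxygen O5 is on a ring carbon between the carbon bearing the benzamide nitrogen and the carbon with two methyl groups. In the isobutyryl pyrrolidinopyridinium, the carbonyl carbon C6 is bonded to the positively charged ring nitrogen N3. The acetate carries its negative charge on O9. O5-C6 and H5-O9 form, while C6-N3 and O5-H5 break.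

The forecaster reasoned that H5 should move almost fully onto O9 as O5 meets C6. It expected an alkoxide-like oxygen to attack a highly electrophilic carbonyl. The transition state should therefore be late in proton transfer. The forecaster thought that the pyrrolidino group should make the pyridine a poorer leaving group than plain pyridine, though it should remain a good one. It pictured the acyl carbon as pyramidalising and expected a largely addition-like, tetrahedral transition state. C6-N3 should be clearly stretched there, and it should break fully only after the barrier. For the height, the forecaster reasoned that the ion-pair attraction would have to be partly reorganised. It judged that charge neutralisation should be strongly favourable, and it weighed the one against the other.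

OrbMol v2 (a neural network potential) supplied both geometries and energies. The potential was built to copy ωB97M-V with def2-TZVPD. A small network taught on like steps at the potential's target DFT level corrected the electronic energies.

Numbers mean gas-phase electronic energy, measured from the minimum on the reactant side; at the start of the path the molecules form one complex.

The step has an activation barrier of 9.7 kcal/mol. The start is one located arrangement of the partners, in one conformer, which need not be the lowest.

The blind guess of 11.0 kcal/mol for the barrier ended up 1.3 kcal/mol too high.

Over the whole step there is an energy change of -6.2 kcal/mol between the minima at either end, the products lying together as one complex.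

Now the geometry. GFN2-xTB supplied the bond orders, of Wiberg's kind.

On the alcohol side the calculation finds O5-H5 measuring 0.99 Å at the start of the path and O5-H5 measuring 1.26 Å at the saddle point. The ester linkage appears with O5-C6 of length 1.38 Å at the path's product end and O5-C6 measuring 1.90 Å at the transition state, and the saddle point carries an O5-C6 bond order of 0.35.

The bond from H5 to O9 comes with an H5-O9 separation of 0.98 Å at the path's end and H5-O9 measuring 1.16 Å at the transition state.

The forecast of 1.08 Å for H5-O9 lay 0.08 Å too short.

The proton's two bonds at the saddle point have an H5-O9 bond order of 0.49 and an O5-H5 bond order of 0.32.

The acyl carbon's bond to the pyridine nitrogen has a C6-N3 bond order of 0.81. Its geometry is C6-N3 measuring 1.47 Å at the reactant end of the path and C6-N3 measuring 1.54 Å at the saddle.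

The forecast of 1.75 Å for C6-N3 was 0.21 Å too long. The electronic energies contain no zero-point energy, and a hydrogen moves in this step. A hydrogen bond that is not drawn joins a hydrogen on nitrogen that stays on its atom to O9 at all three points. At the end of this path the pyridine has left the carbon; a shallow tetrahedral adduct on the way is not ruled out at the reference level.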